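In `[CH2:2]=[N+:7]=[N-:3].C[C:8](C(=O)C(F)(F)F)=[CH2:9]>>C[C@@:8]1(C(=O)C(F)(F)F)[CH2:2][N:7]=[N:3][CH2:9]1`, the alkene carbon C8 carries a methyl group and a carbonyl group that bears a trifluoromethyl group, while its neighbour C9 is a methylene end with hydrogens alone. In the other partner, `[CH2:2]=[N+:7]=[N-:3]`, the carbon C2 also carries hydrogens alone; it is bonded to the central nitrogen N7, which is bonded in turn to the terminal nitrogen N3. Two bonds must form, C2-C8 and N3-C9. C2-N7 drops to a single bond. C8-C9 drops to a single bond as well. The product as drawn holds a ring of five atoms: C8, C2, N7, N3 and C9.

The step drawn here, read from left to right, is a 1,3-dipolar cycloaddition of a diazo compound to an alkene.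

The saddle point and the minima on both sides were optimised at B3LYP-D3(BJ)/def2-SVP, and every other level in this discussion is a single point on those geometries. At the saddle point the reacting atoms form a ring of five atoms, and the arrangement is s-trans: the oxygen of the carbonyl group on C8 lies on the side of its bond to C8 away from the double bond C8-C9. Two questions stand open for this one saddle point. How high is the barrier at the level of the geometry, and what is the reaction energy there? What do the other levels give on these structures?

Unless something else is named, barriers are counted from the separated molecules and given in electronic energy, in the gas phase, at B3LYP-D3(BJ)/def2-SVP. The calculation places the step at a barrier of 8.7 kcal/mol in electronic energy above the separated molecules at B3LYP-D3(BJ)/def2-SVP in the gas phase. The reaction itself has a reaction energy that comes to -29.6 kcal/mol in electronic energy between the separate, relaxed molecules of the two sides at B3LYP-D3(BJ)/def2-SVP in the gas phase.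

The dispersion term is one part of this level. At B3LYP-D3(BJ)/def2-SVP, in electronic energy, the D3(BJ) dispersion term lowers the barrier, counted from the separated molecules, by 7.5 kcal/mol. The single point that leaves this term out, on the same basis set, gives a barrier of 16.2 kcal/mol in electronic energy above the separated molecules at B3LYP/def2-SVP//B3LYP-D3(BJ)/def2-SVP in the gas phase. Its companion figure is a reaction energy that comes to -23.1 kcal/mol in electronic energy between the separate, relaxed molecules of the two sides at B3LYP/def2-SVP//B3LYP-D3(BJ)/def2-SVP in the gas phase.

A change of basis set, again with the term left out, brings a barrier of 14.4 kcal/mol in electronic energy above the separated molecules at B3LYP/6-31G(d)//B3LYP-D3(BJ)/def2-SVP in the gas phase. The reaction here has a reaction energy that comes to -27.2 kcal/mol in electronic energy between the separate, relaxed molecules of the two sides at B3LYP/6-31G(d)//B3LYP-D3(BJ)/def2-SVP in the gas phase. From B3LYP-D3(BJ)/def2-SVP to B3LYP/6-31G(d)//B3LYP-D3(BJ)/def2-SVP the barrier, counted from the separated molecules, rises by 5.7 kcal/mol; both barriers are in electronic energy in the gas phase.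

The next level keeps the dispersion term of the geometry's own level and changes the basis set. It gives a barrier of 12.0 kcal/mol in electronic energy above the separated molecules at B3LYP-D3(BJ)/def2-TZVP//B3LYP-D3(BJ)/def2-SVP in the gas phase, and for the reaction a reaction energy that comes to -24.7 kcal/mol in electronic energy between the separate, relaxed molecules of the two sides at B3LYP-D3(BJ)/def2-TZVP//B3LYP-D3(BJ)/def2-SVP in the gas phase. From B3LYP-D3(BJ)/def2-SVP to B3LYP-D3(BJ)/def2-TZVP//B3LYP-D3(BJ)/def2-SVP the barrier, counted from the separated molecules, rises by 3.3 kcal/mol; both barriers are in electronic energy in the gas phase.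

Two further functionals remain. The first yields a barrier of 11.1 kcal/mol in electronic energy above the separated molecules at M06-2X/6-311+G(d,p)//B3LYP-D3(BJ)/def2-SVP in the gas phase, and for the reaction a reaction energy that comes to -34.3 kcal/mol in electronic energy between the separate, relaxed molecules of the two sides at M06-2X/6-311+G(d,p)//B3LYP-D3(BJ)/def2-SVP in the gas phase. From B3LYP-D3(BJ)/def2-SVP to M06-2X/6-311+G(d,p)//B3LYP-D3(BJ)/def2-SVP the barrier, counted from the separated molecules, rises by 2.4 kcal/mol; both barriers are in electronic energy in the gas phase. The second yields a barrier of 15.0 kcal/mol in electronic energy above the separated molecules at ωB97X-D/def2-TZVP//B3LYP-D3(BJ)/def2-SVP in the gas phase, and for the reaction a reaction energy that comes to -32.2 kcal/mol in electronic energy between the separate, relaxed molecules of the two sides at ωB97X-D/def2-TZVP//B3LYP-D3(BJ)/def2-SVP in the gas phase. From B3LYP-D3(BJ)/def2-SVP to ωB97X-D/def2-TZVP//B3LYP-D3(BJ)/def2-SVP the barrier, counted from the separated molecules, rises by 6.3 kcal/mol; both barriers are in electronic energy in the gas phase.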